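I start with the drawn structures: `N(C(c1ccccc1Cl)=O)(c1[c:3]cc(cc1OC)C#Cc1ccccn1)C[CH:8]=[CH2:6]>>c1cccc(C#Cc2c[c:3]3[CH2:6][CH:8]CN(c3c(OC)c2)C(=O)c2c(cccc2)Cl)n1`. C3 is the ring carbon that carries the radical. Next to it sits the ring carbon bearing the nitrogen. That nitrogen carries two groups, the allyl group and the chlorobenzoyl group. The methoxy group stands on the following ring carbon, and the alkynyl pyridine group stands on the ring too. In the allyl group, C6 is the terminal alkene carbon and C8 is the inner one.

Now I commit to the bond changes. C6-C3 forms. C6-C8 turns into a single bond. C8 carries the radical in the product. This is a six-membered ring closure by an aryl radical on an allyl group.

What would one expect from these structures? The forecaster reasoned that the aryl radical would be very reactive. It expected an early transition state. It argued that the short tether would add to the barrier. Freezing the rotations of the allyl chain should add a further free energy cost. The forecaster thought the forming bond would be long at the transition state. It assumed the tether would compress that bond slightly.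

I check the geometry next. The reactant gives me my reference, with C6-C8 at 1.32 Å at the path's start. I turn to the saddle point. It shows a C6-C3 separation of 2.34 Å at the saddle and C6-C8 measuring 1.34 Å in the transition structure. The forecast of 2.30 Å for C6-C3 lay 0.04 Å too short.

Now for the height. I note that gas-phase free energy (low modes after Grimme, 298 K, 1 atm) is meant, measured from the reactant-side minimum. Behind both energies and geometries stands the neural network potential OrbMol v2. For this step I get a 5.1 kcal/mol barrier. The blind forecast of 9.0 kcal/mol for the barrier ended up 3.9 kcal/mol too high. The barrier comes from one starting conformer.

One question remains: where does the step finish? I read a -37.6 kcal/mol reaction energy from the first minimum to the last. The product has C6-C3 measuring 1.51 Å at the path's end and C6-C8 measuring 1.49 Å in the path's last minimum. The potential was fitted to ωB97M-V/def2-TZVPD.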